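`C#Cc1c[cH:1][cH:2][o:6]1`

Notes to self on the hydrogen shift in the ethynyl furan. Two bonds do the visible work: C1-H2 forms and C2-H2 breaks. That is a hydrogen hopping from one ring carbon to its direct neighbour.

The starting structure is `C#Cc1c[cH:1][cH:2][o:6]1`, a five-membered ring with one oxygen, O6, and an ethynyl group on the ring carbon on the other side of O6. C2 is the ring carbon next to O6 that carries H2; C1 is its neighbour in the ring and has a hydrogen of its own. The product is `C#CC1=C[CH2:1][C-:2]=[O+:6]1`. There C1 holds two hydrogens and is a saturated ring carbon, and C2 has no hydrogen left. As drawn, C2 carries a formal negative charge and O6 a formal positive one. In the drawings, C1-C2 drops to a single bond and C2-O6 rises to a double bond. The ethynyl group and the ring carbon that bears it keep their connections on both sides of the arrow.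

The reacting atoms C1, C2 and H2 make a ring of three atoms at the transition state, with H2 bridging two carbons that stay bonded to each other.

Questions I want answered on the way. Where do the atoms stand, and what is the energy, near the start of the stretch in which the bonds change? Where on that stretch does the transition state lie? Do the bond changes come in one stage or in several? How high is the barrier, and what does a second level make of it?

Conventions, so I do not mix things up later: unless something else is named, an energy here is an electronic energy at B3LYP-D3(BJ)/def2-SVP in the gas phase, and a barrier is counted from the minimum at the reactant end of the path. Also, bond orders are Wiberg bond orders in the IAO basis.

Start at the reactant end and look at H2 between its two carbons. The calculation gives the following for the molecule there: 2% into the stretch of the path in which the bonds change, the electronic energy at B3LYP-D3(BJ)/def2-SVP in the gas phase stands at 43.1 kcal/mol above the minimum at the reactant end of the path; C1-H2 is 1.78 Å long (bond order 0.05), C2-H2 is 1.13 Å long (0.89).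

Next thing to locate is the top of the path. According to the calculation, the transition state lies at 49% of the stretch of the path in which the bonds change. Counting by the bonds themselves, judged by how far the bond changes have come, the transition state is central.

For the two bonds to H2, the calculation marks where each crosses its midpoint: C1-H2 reaches half of its change at 46% of the stretch of the path in which the bonds change, and C2-H2 reaches half of its change at 43% of that stretch. On the shape of the whole change, along the path the bonds change in one stage.

Now go past the top and look at H2 again, this time with an eye on its distance to each carbon on the product side. In the calculation, 77% into the stretch of the path in which the bonds change, the electronic energy at B3LYP-D3(BJ)/def2-SVP in the gas phase stands at 67.7 kcal/mol above the minimum at the reactant end of the path; C1-H2 is 1.15 Å long (bond order 0.76), C2-H2 is 1.69 Å long (0.14).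

That leaves the height. For this hydrogen shift the calculation gives a 72.7 kcal/mol barrier in electronic energy above the minimum at the reactant end of the path at B3LYP-D3(BJ)/def2-SVP in the gas phase. On the same geometries, the second level gives a 68.4 kcal/mol barrier in electronic energy above the minimum at the reactant end of the path at ωB97M-V/def2-TZVP//B3LYP-D3(BJ)/def2-SVP in the gas phase.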